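`[BH3-:9][NH3+:7].Fc1cc(F)cc([N:5]=[CH2:4])c1>>[BH2:9][NH2:7].Fc1cc(F)cc([NH:5][CH3:4])c1`

`[BH3-:9][NH3+:7].Brc1ccc([N:5]=[CH2:4])cc1>>[BH2:9][NH2:7].Brc1ccc([NH:5][CH3:4])cc1`

The two reactions shown share their class: either one, taken from left to right as drawn, is a transfer of two hydrogens from an amine borane to an imine.

The single change between the two structures is the aryl group: 3,5-difluorophenyl in the 3,5-difluorophenyl member, 4-bromophenyl in the 4-bromophenyl member. The left-hand side of each reaction holds two molecules: the amine borane, with three hydrogens on B9 and three on N7, and an imine, in which N5 is double-bonded to the methylene carbon C4. The right-hand side holds two molecules as well: the boron-nitrogen molecule, with two hydrogens on B9 and two on N7, and a secondary amine, in which N5 carries the former H7 and C4 is a methyl carbon bearing the former H9. For both members, H7-N5 and H9-C4 form. H7-N7 and B9-H9 break. C4-N5 drops to a single bond. The changed group sits directly on N5, an atom whose bonds change, on the left-hand side in the imine and on the right-hand side in the secondary amine. Its halogen atoms stand further off, on the ring: the two fluorine atoms meta to N5 in the 3,5-difluorophenyl member, the bromine atom para to N5 in the 4-bromophenyl member.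

Only the level changes; the reaction energies stay electronic and in the gas phase; the structures of reactants and products were optimised once, at B3LYP-D3(BJ)/def2-SVP, and both levels use them; reaction energies are ranked with their signs, the more negative being the lower, and not ranked at 1.0 kcal/mol or less apart; for both members the reaction energy is taken between the separate, relaxed molecules of the two sides, right-hand side less left-hand side. For the reaction energy at B3LYP/def2-SVP the calculation returns -37.4 kcal/mol for the 3,5-difluorophenyl member and -36.0 kcal/mol for the 4-bromophenyl member; the difference comes to 1.4 kcal/mol, and the lower value belongs to the 3,5-difluorophenyl member. At B3LYP-D3(BJ)/def2-SVP the 3,5-difluorophenyl member shows a reaction energy of -37.5 kcal/mol, the 4-bromophenyl member one of -36.0 kcal/mol: the 3,5-difluorophenyl member is lower in reaction energy by 1.5 kcal/mol. Subtracting the 3,5-difluorophenyl member's reaction energy from the 4-bromophenyl member's gives the energy of a formal exchange: the 4-bromophenyl member's reaction forwards, the 3,5-difluorophenyl member's backwards. Putting B3LYP-D3(BJ)/def2-SVP in place of B3LYP/def2-SVP shifts the 3,5-difluorophenyl member's reaction energy by -0.1 kcal/mol and the 4-bromophenyl member's by 0.0 kcal/mol; the difference between the two changes by 0.1 kcal/mol, from +1.4 kcal/mol to +1.5 kcal/mol. The count for this class covers 151 pairs built from 125 reactions: one reaction energy shifts by 0.3 kcal/mol and a pair's difference by 0.2 kcal/mol (median sizes); in eight pairs out of ten the difference changes by 0.7 kcal/mol at most; ranking is possible at B3LYP/def2-SVP for 97 pairs: at B3LYP-D3(BJ)/def2-SVP the ranking comes out the same in 89, opposite in none, too close to call in 8; that count includes this pair. In the case of one more pair from this class, no correction is applied: the difference at B3LYP/def2-SVP is taken over at B3LYP-D3(BJ)/def2-SVP, and eight times out of ten that misses by 0.7 kcal/mol or less; of the 97 ranked pairs the ranking survives in 89; one reaction energy alone shifts by 0.3 kcal/mol in the median, more than the 0.2 kcal/mol of a difference but short of double; what is measured is the change of level, not the error of either level. Carried over unchanged, this pair's difference would be off by 0.1 kcal/mol, within the 0.7 kcal/mol allowed; and the 3,5-difluorophenyl member keeps the lower reaction energy from B3LYP/def2-SVP to B3LYP-D3(BJ)/def2-SVP.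

How often such an estimate holds was counted on some computed cases of the class; for further cases it may hold less often.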